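For the step `CCCSc1nc2c([c:2]([Cl:6])n1)N[C@@H](C(=O)N1CCN(C)CC1)N2CCNC(=O)OC(C)(C)C.c1cc[n-:3]c1>>CCCSc1nc2c([c:2](-[n:3]3cccc3)n1)N[C@@H](C(=O)N1CCN(C)CC1)N2CCNC(=O)OC(C)(C)C.[Cl-:6]`, which bonds change, what does the transition state look like, and how large is the barrier?

C2-N3 has to form and C2-Cl6 has to break. What happens here is an attack by an anion on a halogen-bearing aromatic carbon. In the product N3 is bonded to C2 and Cl6 stands apart as chloride. Every other bond of the substrate is the same on both sides of the arrow.

Which groups sit on or next to the reacting atoms? C2 is a ring carbon with three neighbours: Cl6, a ring nitrogen and a ring-fusion carbon. The ring nitrogen is bonded to the carbon that carries the propylthio group. The fusion carbon carries the ring nitrogen that bears a hydrogen. The six-membered ring holds two nitrogens and shares an edge with a five-membered ring that holds two more. That second ring carries the methylpiperazine amide on its saturated carbon and, on one nitrogen, a side chain with a tert-butyl carbamate. The pyrrolide is an unsubstituted five-membered ring. Its N3 bears the negative charge as drawn.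

The drawing leaves two questions open: how much of C2-N3 exists at the transition state, and how much of C2-Cl6 remains? The reactant has a C2-Cl6 separation of 1.73 Å at the reactant end of the path. The optimised transition state shows C2-N3 at 2.04 Å and C2-Cl6 at 1.77 Å at the saddle. The product has C2-N3 at 1.40 Å at the path's product end.

GFN2-xTB provided charges and Wiberg bond orders. What is the bonding at C2 in the transition state? There the structure has a bond order of 0.35 for C2-N3 in the transition state and a bond order of 0.90 for C2-Cl6.

Which partner supplies the electrons? The pyrrolide has given up charge at the saddle point, and the substrate has taken up charge at the transition state.

How high is the step, and where does it finish?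

Both energies and geometries were obtained with OrbMol v2, which is a neural network potential. Counting starts at the complex of both partners, in gas-phase free energy (298 K, 1 atm, low modes treated after Grimme), unless noted.

For the step as drawn, the calculation yields a barrier of 10.3 kcal/mol. The step closes with a -41.8 kcal/mol reaction energy between the two end minima, the products staying together as one complex. The path began from one starting conformer. The potential approximates ωB97M-V in def2-TZVPD. To match DFT on like steps, the energy of the saddle point was lowered by three tenths of a kcal/mol.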